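Which bonds have to change in `O=[c:9]1[o:4][n:3][c:2]([CH2:7]c2ccc(-c3cccc(F)c3)cc2)[o:1]1>>O=[C:9]=[O:4].Fc1cccc(-c2ccc([CH2:7][N:3]=[C:2]=[O:1])cc2)c1`, and how high is the barrier of this step?

C7-N3 has to form, while C7-C2, N3-O4 and C9-O1 have to break. Besides these, C2-O1 rises to a double bond and O4-C9 rises to a double bond. Let us read all of that off the drawing, atom by atom.

The reactant has a five-membered ring made of O1, C2, N3, O4 and C9. C9 carries a double-bonded oxygen outside the ring and is tied to O1 and O4 inside it. C2 has a double bond to N3, a single bond to O1, and C7 as its substituent. C7 is a methylene carbon that joins C2 to a benzene ring, and that ring bears, para to C7, a second benzene ring with one fluorine meta to the link between the rings.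

Now take the ring apart on the drawing. Cutting N3-O4 and C9-O1 splits it into two fragments. One fragment is C9 with O4 and the outer oxygen; O4-C9 rises to a double bond, so this fragment leaves as carbon dioxide. The other fragment is C2 with N3 and O1, and here C2-O1 rises to a double bond. The methylene carbon changes its partner: C7-C2 breaks and C7-N3 forms. The second product is therefore an isocyanate, with C2 double-bonded to both N3 and O1, and with N3 carrying C7. The two benzene rings and the fluorine stay as they were. Three bonds break and one forms; one molecule enters the step and two leave it. What remains is the height of the barrier.

Each number in a solvent rests on single points at the gas-phase geometries, in electronic energy at B3LYP-D3(BJ)/def2-SVP, and is set against the gas phase; the barrier is counted from the minimum at the reactant end of the path; up to 0.5 kcal/mol counts as about the same. The calculation finds a barrier of 37.1 kcal/mol in the gas phase for this step. One saddle point links the ring of the reactant with carbon dioxide and the isocyanate. With the conductor-like model, acetonitrile raises the barrier by 1.2 kcal/mol; toluene raises it by 0.6 kcal/mol. With SMD, acetonitrile raises the barrier by 1.4 kcal/mol; toluene raises it by 0.8 kcal/mol. For each solvent the two continuum models, the conductor-like one and SMD, give barriers within 0.5 kcal/mol of each other. Charges are IAO charges. The labelled atoms are the ring atoms O1, C2, N3, O4 and C9 and the methylene carbon C7: at them C7-N3 forms, C7-C2, N3-O4 and C9-O1 break, and C2-O1 and O4-C9 rise to double bonds. Signs aside, the labelled atoms bear 0.34 e more charge at the transition state than at the reactant end of the path. Take 100 steps computed alike whose labelled atoms bear over 0.10 e more charge, signs aside, at the transition state: acetonitrile in the conductor-like model lowers the barrier in 62 of them, leaves it about the same in 21 and raises it in 17; this step is among the 17 with the higher barrier; in SMD acetonitrile raises this step's barrier.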